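Which bonds change in `C[C:7]#[N+:1][O-:9].O=C1C=C(Cl)C(=O)[CH:8]=[CH:4]1>>C[C:7]1=[N:1][O:9][C@H:8]2C(=O)C(Cl)=CC(=O)[C@@H:4]12`, and what sits on and next to the reacting atoms as drawn? On the left, `C[C:7]#[N+:1][O-:9]` is acetonitrile oxide: a methyl group sits on C7, a triple bond joins C7 to N1, and N1 bears a formal plus charge and is bonded to O9, which bears a formal minus charge. Its partner `O=C1[CH:4]=[CH:8]C(=O)C(Cl)=C1` is a chlorobenzoquinone, a six-membered ring with two carbonyl groups opposite each other and two ring double bonds. C4-C8 is the ring double bond with one hydrogen on each carbon, and C4 and C8 each have a carbonyl carbon as their other ring neighbour. The chlorine stands on the other ring double bond, on the carbon bonded to the carbonyl carbon beside C8. As drawn, from left to right, this step is a 1,3-dipolar cycloaddition of a nitrile oxide to an alkene. The right side is the single molecule `C[C:7]1=[N:1][O:9][C@H:8]2C(=O)C(Cl)=CC(=O)[C@@H:4]12`. The new bonds are C7-C4 and O9-C8, and no bond is lost outright. C4-C8 drops to a single bond, and C7-N1 is drawn double. C7, N1, O9, C8 and C4 make up a new ring of five atoms, fused to the six-membered ring along C4-C8. The product is drawn with no formal charges. The geometries come from B3LYP-D3(BJ)/def2-SVP and stay the same at both levels; by reaction energy is meant the difference between the separate, relaxed molecules of the two sides; all energies are electronic energies in the gas phase. This step's reaction energy is -37.2 kcal/mol at M06-2X/def2-TZVP and -41.7 kcal/mol at ωB97M-V/def2-TZVP, a shift of -4.5 kcal/mol. Among the 1,539 steps counted for this class, the shift has a median of -4.3 kcal/mol, eight of ten from -5.1 kcal/mol to -3.3 kcal/mol; among those counted, this step lies inside that span. On a further step of the class, the class's rule gives its reaction energy at ωB97M-V/def2-TZVP as the one at M06-2X/def2-TZVP less 4.3 kcal/mol; the margin is 1.0 kcal/mol (how far the span above reaches from its median); what the margin covers is the shift's spread among the counted steps, not the error of either level. On this step: -37.2 kcal/mol less 4.3 kcal/mol gives -41.5 kcal/mol; the calculation at ωB97M-V/def2-TZVP has -41.7 kcal/mol; 0.2 kcal/mol apart, inside the margin.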